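Question: for the fragmentation `N[C@@H:2]([C:1]#[N:7])[CH2:5][CH3:3]>>[CH2:3]=[CH2:5].N[CH:2]=[C:1]=[NH:7]`, how high is the barrier, how long are N7-H3 and C5-C2 at the saddle point, and where along the path does that saddle point lie?

The forecaster pictured a hydrogen shift around a ring of six reacting atoms. The drawn structures give the frame for this. In `N[C@@H:2]([C:1]#[N:7])[CH2:5][CH3:3]` the hydrogen H3 sits on the terminal carbon C3 of the ethyl group, and the cyano group hangs on C2, which also carries the amino group. N7-H3 forms, C3-H3 breaks and C5-C2 breaks. C3-C5 rises to a double bond and gives `[CH2:3]=[CH2:5]`. C2-C1 rises to a double bond, and what remains is `N=C=CN`, with H3 on nitrogen.

The forecaster reasoned that the cyano group would be a poor place to receive a hydrogen, since it would have to bend and give up part of its triple bond. It reasoned that the nitrogen-bearing product should be less stable than the starting nitrile. The saddle point was therefore expected to lie toward the products. The forecaster thought that the lone pair of the amino group would support the growing C2-C1 double bond and would weaken C5-C2. That help was expected to reduce the cost but to leave the step a costly one. For the geometry, C5-C2 should be stretched and H3 should have crossed the greater part of its way to N7.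

Now the calculation. On the course of the reaction, the path has a single stage. The saddle point shows lengths of 1.22 Å for N7-H3 and 1.48 Å for C3-H3 and 2.33 Å for C5-C2 at the transition state. For reference, the starting structure has a C5-C2 distance of 1.54 Å at the reactant end of the path, and the calculation gives an N7-H3 distance of 1.03 Å at the product end of the path.

A convention is needed for the electronic measures: by bond order is meant the Wiberg bond order in the IAO basis, by charge the IAO charge, at B3LYP-D3(BJ)/def2-SVP. By this measure, the three forming and breaking bonds have made 64% of their change in bond order on average at the transition state. For the two breaking bonds, C5-C2 and C3-H3 are about equally far along at the transition state. The calculation also gives a synchronicity of 0.97 at the transition state.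

For the energies, energies are given in electronic energy at ωB97M-V/def2-TZVP//B3LYP-D3(BJ)/def2-SVP in the gas phase, unless something else is named, and a barrier is counted from the minimum at the reactant end of the path. The calculation gives a reaction energy of 53.6 kcal/mol in electronic energy between the minima at the two ends of the path at ωB97M-V/def2-TZVP//B3LYP-D3(BJ)/def2-SVP in the gas phase. As for the climb, the same saddle point gives a barrier in electronic energy above the minimum at the reactant end of the path in the gas phase of 63.9 kcal/mol at B3LYP-D3(BJ)/def2-SVP, 71.2 kcal/mol at M06-2X/def2-TZVP and 72.7 kcal/mol at ωB97M-V/def2-TZVP.

The guesses can now be taken one at a time. On the place of the saddle point: the blind forecast that the transition state would be late holds: this is a late transition state. On the new bond to hydrogen: the blind forecast of 1.35 Å for N7-H3 at the transition state came out 0.13 Å too long, which counts as a hit. On the breaking carbon-carbon bond: the forecast of 2.15 Å for C5-C2 came out 0.18 Å too short. On the height of the climb: the blind forecast of 62.0 kcal/mol for the barrier in electronic energy above the minimum at the reactant end of the path at ωB97M-V/def2-TZVP//B3LYP-D3(BJ)/def2-SVP in the gas phase came out 10.7 kcal/mol too low.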